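`C[c:1]1[c:10]([O:7][CH2:5][CH:11]=[CH2:4])[cH:9][cH:12][cH:2][cH:3]1`

Notes to self on what "the barrier" means, using one step as the example. Bonds first: C1-C4 forms and O7-C5 breaks. The step is `C[c:1]1[c:10]([O:7][CH2:5][CH:11]=[CH2:4])[cH:9][cH:12][cH:2][cH:3]1>>C[C@@:1]1([CH2:4][CH:11]=[CH2:5])[C:10](=[O:7])[CH:9]=[CH:12][CH:2]=[CH:3]1`. Reading the drawn structures, the reactant `[CH2:4]=[CH:11][CH2:5][O:7][c:10]1[cH:9][cH:12][cH:2][cH:3][c:1]1C` is an allyl ether of a benzene ring that carries a methyl group on C1, next to the oxygen-bearing C10. In the product `[CH2:5]=[CH:11][CH2:4][C@@:1]1(C)[CH:3]=[CH:2][CH:12]=[CH:9][C:10]1=[O:7]` the allyl group is attached to C1 through C4, so C1 now holds four carbon neighbours and the ring is a dienone. Along the way C10-O7 rises to a double bond, C5-C11 rises to a double bond, and C11-C4 drops to a single bond. The reacting atoms C1, C10, O7, C5, C11 and C4 close a ring of six atoms at the transition state, and its shape is a chair.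

Questions to keep open. How high is this saddle point above the reactant? Which number do I quote when somebody asks for the barrier? How does it move with the kind of energy, with the level, with the medium?

Convention before any number: barriers are counted from the reactant at its lowest located minimum; unless something else is named they are given in electronic energy, in the gas phase, at ωB97M-V/def2-TZVP//B3LYP-D3(BJ)/def2-SVP. On that footing the calculation gives a barrier of 40.8 kcal/mol in electronic energy above the reactant at its lowest located minimum at ωB97M-V/def2-TZVP//B3LYP-D3(BJ)/def2-SVP in the gas phase.

Now the kinds of energy. With the vibrational ground level included, going from electronic energy to electronic energy with zero-point energy lowers the barrier, counted from the reactant at its lowest located minimum, by 1.5 kcal/mol. The enthalpy of activation is the enthalpy of the transition state minus that of the reactant, meaning the electronic energy difference plus the zero-point and thermal corrections of both. For this step, going from electronic energy to enthalpy lowers the barrier, counted from the reactant at its lowest located minimum, by 1.9 kcal/mol. For the free energy the calculation gives a barrier of 40.7 kcal/mol in free energy (harmonic, 1 atm) above the reactant at its lowest located minimum at ωB97M-V/def2-TZVP//B3LYP-D3(BJ)/def2-SVP in the gas phase. With the other treatment of the low modes, going from electronic energy to free energy (low modes after Grimme, 1 atm) moves the barrier, counted from the reactant at its lowest located minimum, by 0.7 kcal/mol, which counts as about the same. With the other standard state the calculation gives a barrier of 40.7 kcal/mol in free energy (harmonic, 1 M) above the reactant at its lowest located minimum at ωB97M-V/def2-TZVP//B3LYP-D3(BJ)/def2-SVP in the gas phase.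

Next the level of theory, geometry kept fixed. Set side by side, the same saddle point gives a barrier in electronic energy above the reactant at its lowest located minimum in the gas phase of 34.8 kcal/mol at B3LYP-D3(BJ)/def2-SVP, 42.1 kcal/mol at M06-2X/def2-TZVP, 38.3 kcal/mol at PBE0-D3(BJ)/def2-SVP and 40.8 kcal/mol at ωB97M-V/def2-TZVP. Against the geometry's own level, going from B3LYP-D3(BJ)/def2-SVP to PBE0-D3(BJ)/def2-SVP//B3LYP-D3(BJ)/def2-SVP, in electronic energy in the gas phase, raises the barrier by 3.5 kcal/mol. Likewise, going from B3LYP-D3(BJ)/def2-SVP to M06-2X/def2-TZVP//B3LYP-D3(BJ)/def2-SVP, in electronic energy in the gas phase, raises the barrier by 7.3 kcal/mol.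

The medium closes these notes. For the toluene continuum, going from the gas phase to a conductor-like polarizable continuum model of toluene at B3LYP-D3(BJ)/def2-SVP, in electronic energy, moves the barrier by 0.8 kcal/mol, which counts as about the same. For the acetonitrile continuum, going from the gas phase to a conductor-like polarizable continuum model of acetonitrile at B3LYP-D3(BJ)/def2-SVP, in electronic energy, lowers the barrier by 1.5 kcal/mol.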